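`CC(C)C[C:4](=[O:8])[CH:2]=[C:3]=[O:9].C[C:7](C(F)(F)F)=[O:6]`

In both reactions the same ketone, `C[C:7](=[O:6])C(F)(F)F`, meets a ketene that carries a second carbonyl group on C2. O8 of that carbonyl reaches over to C7 of the ketone, O6 of the ketone reaches over to the ketene carbon C3, and a ring closes. O8-C7 and C3-O6 are the two new bonds. Along the way C7-O6, O8-C4 and C2-C3 each drop to a single bond, and C4-C2 rises to a double bond. The product of the isobutyl member, `CC(C)C[C:4]1=[CH:2][C:3](=[O:9])[O:6][C@@:7](C)(C(F)(F)F)[O:8]1`, shows the six-membered ring.

The one change is the group on C4: isobutyl in `CC(C)C[C:4](=[O:8])[CH:2]=[C:3]=[O:9]`, 4-chlorophenyl in `[O:9]=[C:3]=[CH:2][C:4](=[O:8])c1ccc(Cl)cc1`. C4 forms and breaks no bond, yet it stands right beside O8, the atom that forms O8-C7. What does swapping one group for the other do to the barrier? Does O8-C7, the new bond nearest the change, keep pace with C3-O6 in each member? Does the step end at the same energy?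

The barrier comes first, and barriers are counted from the separated molecules; unless something else is named they are given in electronic energy, in the gas phase, at ωB97M-V/def2-TZVP//B3LYP-D3(BJ)/def2-SVP. For this pair, from the 4-chlorophenyl member to the isobutyl member the barrier in electronic energy above the separated molecules at ωB97M-V/def2-TZVP//B3LYP-D3(BJ)/def2-SVP in the gas phase goes down by 1.1 kcal/mol, from 3.6 kcal/mol to 2.5 kcal/mol.

Now to the transition states, where the charges are IAO charges and the bond orders are of Wiberg's kind, in the IAO basis, at B3LYP-D3(BJ)/def2-SVP. Starting with the isobutyl member, O8-C7 and C3-O6 are about equally far along at the transition state of the isobutyl member. The 4-chlorophenyl member comes next: at the transition state of the 4-chlorophenyl member, C3-O6 and O8-C7 are about equally far along. How do the progress of these bonds and the charges on O8, C3, C7 and O6 compare across the pair? Set side by side, the two members are about the same in the share of its change in bond order that O8-C7 has made, the share of its change in bond order that C3-O6 has made, the charge on O8, the charge on C3, the charge on C7 and the charge on O6, all at the transition state.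

Where on the path do the two saddle points sit? The transition state is early in both members.

And where does the step end? The reaction energy in electronic energy between the separate, relaxed molecules of the two sides at ωB97M-V/def2-TZVP//B3LYP-D3(BJ)/def2-SVP in the gas phase for the 4-chlorophenyl member, -30.4 kcal/mol, and that for the isobutyl member, -30.5 kcal/mol, are about the same.

Last, a second look at the barriers: the barrier in electronic energy above the separated molecules at B3LYP-D3(BJ)/def2-SVP in the gas phase for the 4-chlorophenyl member, -2.6 kcal/mol, is higher than that for the isobutyl member, -4.2 kcal/mol.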